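`N#C[C:10]1=[C:1](C#N)[C@@H:11]2[CH:5]=[CH:8][C@@:2]1(Cl)[CH2:6][CH2:4]2>>N#C[c:10]1[c:2](Cl)[cH:8][cH:5][cH:11][c:1]1C#N.[CH2:4]=[CH2:6]`

`N#C[C@@:2]12[CH:8]=[CH:5][C@@H:11]([CH2:4][CH2:6]1)[C:1](C#N)=[C:10]2C#N>>N#C[c:2]1[cH:8][cH:5][cH:11][c:1](C#N)[c:10]1C#N.[CH2:4]=[CH2:6]`

One class holds both reactions shown: taken from left to right as drawn, either one is a retro-Diels-Alder loss of an alkene from a bicyclooctadiene to an arene.

The single change between the two structures is the group on C2: a chlorine atom in the chloro member, a cyano group in the cyano member. On the left-hand side of each reaction stands one molecule, a bicyclooctadiene whose bridgehead atoms C2 and C11 are linked by three bridges: C10 and C1, C8 and C5, C6 and C4. On the right-hand side stand two molecules, an arene and ethene. Two bonds break, C2-C6 and C11-C4. These two cuts detach C4 and C6 as ethene, and C4-C6 rises to a double bond. The atoms C2, C8, C5, C11, C1 and C10 make up the arene ring. C2-C8, C2-C10, C5-C11 and C11-C1, single on the left-hand side, gain double-bond character. C8-C5 and C1-C10, double on the left-hand side, are bonds of the arene ring on the right-hand side. The changed group sits directly on C2, an atom whose bonds change, on both sides. On the left-hand side C2 is a bridgehead and one end of the breaking bond C2-C6; on the right-hand side it is the ring atom between C8 and C10.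

What is compared throughout is the electronic reaction energy at B3LYP-D3(BJ)/def2-SVP; one definition serves both members: right-hand side less left-hand side, taken between the separate, relaxed molecules of the two sides; the four numbers rest on the structures optimised in the gas phase; lower means further towards the negative; at 1.0 kcal/mol or less apart, two reaction energies are too close to call.

In the gas phase, 2.7 kcal/mol is computed as the reaction energy of the chloro member, 0.6 kcal/mol as that of the cyano member: a difference of 2.1 kcal/mol, and the cyano member lies lower.

Taken in a conductor-like polarizable continuum model of acetonitrile, the reaction energy is 2.3 kcal/mol in the chloro member's case and 0.3 kcal/mol in the cyano member's: the cyano member is lower in reaction energy by 2.0 kcal/mol.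

The cyano member's reaction energy less the chloro member's equals the energy of an exchange on paper, in which the cyano member's reaction runs forwards and the chloro member's backwards.

The chloro member's reaction energy shifts by -0.4 kcal/mol between the gas phase and the conductor-like model of acetonitrile; the cyano member's shifts by -0.3 kcal/mol; the difference reads -2.1 kcal/mol in the gas phase and -2.0 kcal/mol in the conductor-like model of acetonitrile and so changes by 0.1 kcal/mol.

For this class the count runs over 74 pairs, which draw on 79 reactions: signs aside, the median is 1.3 kcal/mol for a reaction energy's shift and 0.3 kcal/mol for a difference's change, and 0.7 kcal/mol bounds the change in eight pairs out of ten; for the 34 pairs that can be ranked in the gas phase, the ranking in the conductor-like model of acetonitrile is the same in 30, reversed in none and too close to call in 4; the pairs counted for the class include this pair.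

If a pair is a new one of this class, estimate the difference in the conductor-like model of acetonitrile by the one in the gas phase; eight times out of ten the two lie within 0.7 kcal/mol; the ranking is kept in 30 of 34 ranked pairs; one reaction energy alone shifts by 1.3 kcal/mol in the median, at least double the 0.3 kcal/mol of a difference; the 0.7 kcal/mol reflects how the differences scatter, not how accurate the continuum model is.

In this pair the difference changes by 0.1 kcal/mol, within the rule's 0.7 kcal/mol; and the cyano member keeps the lower reaction energy from the gas phase to the conductor-like model of acetonitrile.

How often such an estimate holds was counted on some computed cases of the class; for further cases it may hold less often.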